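Student: When the alkoxide opens this epoxide at its substituted carbon, what happens to the two carbon-oxygen bonds along the way?

Tutor: Let us begin at the reactant end, with both partners still as drawn. One is the alkoxide `CC(C)(C)[O-:7]`, whose oxygen O7 carries the negative charge and is attached to a carbon bearing three methyl groups. The other is the epoxide `C[C:6]1(C)C[O:1]1`, a three-membered ring made of O1, a methylene carbon and C6. Two methyl groups stand on C6. The product is `CC(C)(C)[O:7][C:6](C)(C)C[O-:1]`. Compare the drawings. In the product O7 is joined to C6, so O7-C6 forms. The ring oxygen is no longer attached to that carbon, so C6-O1 breaks. The ring is gone, O1 stays on the methylene carbon, and the negative charge now sits on O1. One bond is made and one is broken, both at the same carbon atom.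

That leaves several things open, and the drawings alone cannot settle them. Where on the path does the transition state lie? How long are the two bonds there? How high is the barrier? And which of the two bonds changes ahead of the other?

We need two conventions for the walk. For the energies: unless something else is named, an energy here is an electronic energy at B3LYP-D3(BJ)/ma-def2-SVP (with p functions on hydrogen) in a conductor-like polarizable continuum model of methanol, and a barrier is counted from the complex of the two partners; the geometries were optimised in that medium too. For the bonding: by bond order is meant the Wiberg bond order in the IAO basis, by charge the IAO charge.

Now move along the path to the top of the energy profile, and look at C6, which has an oxygen on either side. In the computed path, at 33% of the stretch of the path in which the bonds change the electronic energy at B3LYP-D3(BJ)/ma-def2-SVP (with p functions on hydrogen) in a conductor-like polarizable continuum model of methanol is 19.4 kcal/mol above the complex of the two partners, with O7-C6 at 2.34 Å (bond order 0.20), C6-O1 at 1.91 Å (0.48). Keep both distances and both bond orders in mind; they tell you how each oxygen is held by C6 at the summit.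

The height of this point is the barrier of the step. The path's own level has a barrier of 19.4 kcal/mol in electronic energy above the complex of the two partners at B3LYP-D3(BJ)/ma-def2-SVP (with p functions on hydrogen) in a conductor-like polarizable continuum model of methanol. A second functional, applied to the same geometries, yields a barrier of 22.4 kcal/mol in electronic energy above the complex of the two partners at ωB97M-V/def2-TZVP//B3LYP-D3(BJ)/ma-def2-SVP (with p functions on hydrogen) in a conductor-like polarizable continuum model of methanol.

Next, go to the product end of the stretch. What to look at there is again the pair of oxygens around C6, and where the energy stands against the starting complex. The calculation finds that at 99% of the stretch of the path in which the bonds change the electronic energy at B3LYP-D3(BJ)/ma-def2-SVP (with p functions on hydrogen) in a conductor-like polarizable continuum model of methanol is 5.1 kcal/mol below the complex of the two partners, with O7-C6 at 1.63 Å (bond order 0.82), C6-O1 at 2.43 Å (0.08). Set these lengths and bond orders beside those of the summit and read off for yourself what each bond has done.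

Your question about the sequence remains. It asks about the course of each bond over the whole path, and here the analysis of the bond orders speaks: along the path C6-O1 changes before O7-C6.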